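The ring of atoms in which the bonds change at the saddle point of `CC[CH:7]=[N+:8]=[N-:5].C[C:2]#[C:3]C1CCC1>>CC[C@@H:7]1[N:8]=[N:5][C:3](C2CCC2)=[C:2]1C` has five members: C7, N8, N5, C3 and C2. As drawn, from left to right, this step is a 1,3-dipolar cycloaddition of a diazo compound to an alkyne. In `CC[CH:7]=[N+:8]=[N-:5]` the carbon C7 bears the ethyl group and is doubly bonded to N8, which carries the positive formal charge and is joined to the terminal N5, with its negative formal charge. In `C[C:2]#[C:3]C1CCC1` the triple bond C2-C3 has a methyl group on C2 and the cyclobutyl ring on C3. Two bonds form on the way to `CC[C@@H:7]1[N:8]=[N:5][C:3](C2CCC2)=[C:2]1C`: C7-C2 and N5-C3. C7-N8 drops to a single bond, and C2-C3 stands as a double bond in the drawn product.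

The saddle point and the minima on both sides were optimised at B3LYP-D3(BJ)/def2-SVP, and each further level in this account is a single point on those geometries. How high does the barrier stand at each level, what does the reaction energy come to, and how far do the numbers differ from one level to the next?

Unless something else is named, barriers are counted from the separated molecules and given in electronic energy, in the gas phase, at B3LYP-D3(BJ)/def2-SVP. The calculation gives a barrier of 13.5 kcal/mol above the separated molecules, in electronic energy at B3LYP-D3(BJ)/def2-SVP in the gas phase. For the overall change it has a reaction energy that comes to -56.2 kcal/mol between the separate, relaxed molecules of the two sides, in electronic energy at B3LYP-D3(BJ)/def2-SVP in the gas phase.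

The next level differs from the geometry's own in its basis set. Here the step shows a barrier of 15.8 kcal/mol above the separated molecules, in electronic energy at B3LYP-D3(BJ)/def2-TZVP//B3LYP-D3(BJ)/def2-SVP in the gas phase. The overall change comes out as a reaction energy that comes to -50.5 kcal/mol between the separate, relaxed molecules of the two sides, in electronic energy at B3LYP-D3(BJ)/def2-TZVP//B3LYP-D3(BJ)/def2-SVP in the gas phase. In electronic energy in the gas phase, the change from B3LYP-D3(BJ)/def2-SVP to B3LYP-D3(BJ)/def2-TZVP//B3LYP-D3(BJ)/def2-SVP raises the barrier, counted from the separated molecules, by 2.3 kcal/mol.

The remaining level has a basis set of its own, and its single points yield a barrier of 19.5 kcal/mol above the separated molecules, in electronic energy at B3LYP/6-31G(d)//B3LYP-D3(BJ)/def2-SVP in the gas phase. The overall change stands at a reaction energy that comes to -51.3 kcal/mol between the separate, relaxed molecules of the two sides, in electronic energy at B3LYP/6-31G(d)//B3LYP-D3(BJ)/def2-SVP in the gas phase. In electronic energy in the gas phase, the change from B3LYP-D3(BJ)/def2-SVP to B3LYP/6-31G(d)//B3LYP-D3(BJ)/def2-SVP raises the barrier, counted from the separated molecules, by 6.0 kcal/mol. Outside that comparison, ωB97M-V/def2-TZVP, which benchmarks usually find more accurate, gives this step a reaction energy of -58.9 kcal/mol on the same geometries.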